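Study notes, one cycloaddition, forecast against calculation. The forecaster could see the structures, the bonds that change, the level, the medium and the questions asked, and it saw no number from the calculation. So start where it started, with the step as drawn: `C/[N+:2]([CH2-:7])=[CH:3]\[C:6](C)=O.c1coc(C[C:8]#[CH:4])n1>>C[N:2]1[CH2:7][CH:4]=[C:8](Cc2ncco2)[C@@H:3]1[C:6](C)=O`.

The step drawn here, read from left to right, is a 1,3-dipolar cycloaddition of an azomethine ylide to an alkyne.

Partner A is `[CH2-:7]/[N+:2](C)=[CH:3]/[C:6](C)=O`, which bears N2, C3, C6 and C7, and partner B is `[CH:4]#[C:8]Cc1ncco1`, which bears C4 and C8.

Reading partner A off the drawing: N2 carries a methyl group and a formal positive charge, C7 is a methylene carbon with a formal negative charge, and C3 carries the acetyl group through C6. Partner B is a terminal alkyne. C4 is its end carbon, and C8 carries the methylene group that leads to the oxazole ring. The bonds C3-C8 and C7-C4 form. The product has a new five-membered ring that holds one nitrogen and one carbon-carbon double bond, and the oxazole ring comes through as drawn.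

The forecaster reasoned that the acetyl group would spread the ylide charge onto its carbonyl oxygen. It expected C3 to be the more stabilized end and the bare methylene C7 to be the more nucleophilic one. The forecaster judged the alkyne essentially unactivated. It expected the bond at C3 to stay the longer of the two forming bonds, and both should be long. The forecaster argued that lost ylide conjugation and alkyne bending would both add to the barrier. It reasoned that a strongly exothermic step should place the transition state early on the coordinate.

Now to the energies. For everything below, unless the sentence names something else, read every energy as enthalpy at ωB97M-V/def2-TZVP on geometries from B3LYP-D3(BJ)/def2-SVP in the gas phase and every barrier as measured from the separated molecules. The path has a single stage. The climb to the saddle point comes out as a barrier that comes to 4.0 kcal/mol in enthalpy above the separated molecules at ωB97M-V/def2-TZVP//B3LYP-D3(BJ)/def2-SVP in the gas phase. The blind forecast of 13.0 kcal/mol for the barrier in enthalpy above the separated molecules at ωB97M-V/def2-TZVP//B3LYP-D3(BJ)/def2-SVP in the gas phase turned out 9.0 kcal/mol too high.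

Across the whole step the calculation has a reaction energy that comes to -74.6 kcal/mol in enthalpy between the separate, relaxed molecules of the two sides at ωB97M-V/def2-TZVP//B3LYP-D3(BJ)/def2-SVP in the gas phase.

What does the saddle point cost each partner? The electronic distortion energy of partner A at B3LYP-D3(BJ)/def2-SVP in the gas phase, 8.7 kcal/mol, is smaller than that of partner B, 10.7 kcal/mol. Against that price stands an electronic interaction energy of -21.4 kcal/mol between the two distorted partners at the transition state at B3LYP-D3(BJ)/def2-SVP in the gas phase.

Next, the frontier orbitals of the two partners. Partner A has the HOMO of partner A at -5.2 eV at B3LYP-D3(BJ)/def2-SVP and the LUMO of partner A at -1.5 eV at B3LYP-D3(BJ)/def2-SVP. Partner B has the HOMO of partner B at -6.8 eV at B3LYP-D3(BJ)/def2-SVP and the LUMO of partner B at -0.3 eV at B3LYP-D3(BJ)/def2-SVP. The gap from the HOMO of partner A to the LUMO of partner B at B3LYP-D3(BJ)/def2-SVP, 5.0 eV, is smaller than the gap from the HOMO of partner B to the LUMO of partner A at B3LYP-D3(BJ)/def2-SVP, 5.4 eV.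

A convention for the rest of these notes: the bond orders are of Wiberg's kind, in the IAO basis and the charges are IAO charges, at B3LYP-D3(BJ)/def2-SVP. On charge flow, partner A has given up 0.08 e of charge at the transition state, and partner B has taken up 0.08 e of charge at the transition state.

Then the geometry, one forming bond at a time. The optimised structure has C7-C4 measuring 2.23 Å at the transition state. The forecast of 2.22 Å for C7-C4 turned out 0.01 Å too short, which counts as a hit.

Turning to the bond at C3, the saddle point has C3-C8 measuring 2.55 Å. The forecast of 2.52 Å for C3-C8 turned out 0.03 Å too short, which counts as a hit.

For scale, the finished ring has C3-C8 measuring 1.52 Å at the product end of the path and C7-C4 measuring 1.50 Å.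

How far have the bonds come at the saddle point? The forming pair shows a bond order of 0.31 for C7-C4 at the transition state and a bond order of 0.20 for C3-C8. The neighbouring bonds stand at a bond order of 2.57 for C8-C4, a bond order of 1.17 for C3-C6 and a bond order of 1.39 for C7-N2. C7-C4 has covered 30% of the way to its product bond order, and C3-C8 has covered 20% of the way to its product bond order. On average the two forming bonds stand at 25% of their change in bond order. The forming pair also comes with a synchronicity of 0.80 at the transition state. The blind forecast that the transition state would be early holds: the saddle point is early.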